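Where, between these two molecules and their ring, does the saddle point stand, and what does it take to reach it? Let us put the reaction on the board: `C1CC1[N+:5](=[CH2:9])[O-:2].C[C:6](C(F)(F)F)=[O:3]>>C[C@:6]1(C(F)(F)F)[O:2][N:5](C2CC2)[CH2:9][O:3]1`. As drawn, from left to right, this step is a 1,3-dipolar cycloaddition of a nitrone to a carbonyl group. Partner A is `[CH2:9]=[N+:5]([O-:2])C1CC1`, which bears O2, N5 and C9, and partner B is `C[C:6](=[O:3])C(F)(F)F`, which bears O3 and C6.

Let us read the drawing slowly. In partner A, N5 carries a positive formal charge and O2 a negative one, C9 is a methylene end double-bonded to N5, and a three-membered carbon ring is attached to N5. In partner B, C6 bears a methyl group and a trifluoromethyl group and is double-bonded to O3. Two bonds form, C9-O3 and O2-C6. C9-N5 drops to a single bond, and O3-C6 drops to a single bond as well. The product carries a five-membered ring. We leave three questions open on the board. Do the new bonds take shape evenly? Which partner gives electrons to the other? What does it cost to bend each partner into shape?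

Let us go to the saddle point. The optimised structure shows 2.00 Å for C9-O3 and 1.76 Å for O2-C6 at the transition state. At the other end of the path we find C9-O3 at 1.43 Å at the product end of the path and O2-C6 at 1.44 Å. The motion that carries us across the saddle has a single imaginary frequency of 395i cm-1. The bond orders are of Wiberg's kind, in the IAO basis and the charges are IAO charges, at B3LYP-D3(BJ)/def2-SVP. Now to how far each new bond has travelled. C9-O3 has made 37% of its change in bond order at the transition state, and O2-C6 has made 56% of its change in bond order. On average the two forming bonds stand at 47% of their change in bond order, and we note a synchronicity of 0.80 at the transition state. What of the bonds already drawn in the partners? The saddle point has a C9-N5 bond order of 1.45 at the transition state, an O3-C6 bond order of 1.37 and an N5-O2 bond order of 1.09. The transition state is central, and the path has a single stage.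

Now the electrons. Partner A has given up 0.22 e of charge at the transition state, and partner B has taken up 0.22 e of charge at the transition state. Among the frontier orbitals, the gap from the HOMO of partner A to the LUMO of partner B at B3LYP-D3(BJ)/def2-SVP, 4.4 eV, is smaller than the gap from the HOMO of partner B to the LUMO of partner A at B3LYP-D3(BJ)/def2-SVP, 7.1 eV.

Next we need energies. The level is ωB97M-V/def2-TZVP//B3LYP-D3(BJ)/def2-SVP in the gas phase and the energies are given in free energy (low modes after Grimme, 1 atm), unless something else is named; a barrier is counted from the separated molecules. Bending comes at a price: the electronic distortion energy of partner B at B3LYP-D3(BJ)/def2-SVP in the gas phase, 17.5 kcal/mol, is smaller than that of partner A, 23.3 kcal/mol. Against that cost stands an electronic interaction energy of -39.1 kcal/mol between the two distorted partners at the transition state at B3LYP-D3(BJ)/def2-SVP in the gas phase. How high is the saddle point, then? The calculation puts it at a 19.2 kcal/mol barrier in free energy (low modes after Grimme, 1 atm) above the separated molecules at ωB97M-V/def2-TZVP//B3LYP-D3(BJ)/def2-SVP in the gas phase. And where does the step end? The computed answer is a reaction energy of -8.5 kcal/mol in free energy (low modes after Grimme, 1 atm) between the separate, relaxed molecules of the two sides at ωB97M-V/def2-TZVP//B3LYP-D3(BJ)/def2-SVP in the gas phase.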